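`C[c:6]1[n:9][n:3][n:4](-c2ccc(-c3ccc(F)cc3)cc2)[n:8]1`

The bonds to be made and broken lie among the ring atoms C6, N9, N3, N4 and N8 of this reaction: `C[c:6]1[n:9][n:3][n:4](-c2ccc(-c3ccc(F)cc3)cc2)[n:8]1>>C[C:6]#[N+:8][N-:4]c1ccc(-c2ccc(F)cc2)cc1.[N:9]#[N:3]`. As drawn, from left to right, this step is a loss of dinitrogen from a 2,5-disubstituted tetrazole to a nitrile imine.

The starting tetrazole is a ring of five atoms: one carbon, C6, and four nitrogens, N9, N3, N4 and N8. Going round it, C6 is bonded to N9, N9 to N3, N3 to N4, N4 to N8, and N8 back to C6. Two ring atoms carry substituents. C6 carries a methyl group. N4 carries an aryl group: a phenyl ring with a second phenyl ring at its para position, and that second ring has a fluorine at its own para position. N9, N3 and N8 carry nothing beyond their ring neighbours. N4 has N3 and N8 as neighbours in the ring, and C6 has N9 and N8.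

Two ring bonds break: C6-N9 and N4-N3. These are the two bonds that hold the pair N9 and N3 in the ring, so that pair is lost as dinitrogen, one of the two product molecules. N3-N9 rises to a triple bond. C6-N8 rises to a triple bond as well. Nothing forms between atoms that start out unbonded. N4 and N8 stay bonded to each other, the methyl group stays on C6, and the aryl group stays on N4.

What is new in the nitrile imine is an open chain in place of the ring, with a formal positive charge on N8 and a formal negative charge on N4.

Both barriers count from the reactant at its lowest located minimum, at B3LYP-D3(BJ)/def2-SVP in the gas phase, with geometries and harmonic frequencies of that level; in this class one molecule passes through the saddle point. Vibrations keep half a quantum each even at absolute zero: the zero-point energy; its change on the way to the saddle point goes into the barrier. In electronic energy 39.0 kcal/mol, with zero-point energy 35.3 kcal/mol: this reaction's correction comes to -3.7 kcal/mol. Over 197 counted reactions of the class: a median of -3.7 kcal/mol, -3.9 kcal/mol to -3.6 kcal/mol for four in five. Taking 3.7 kcal/mol off the electronic barrier of each of these reactions gave the one with zero-point energy to within 0.2 kcal/mol in at least four cases in five: the margin to keep. Here: 35.3 kcal/mol with the median correction, 35.3 kcal/mol by the calculation: 0.0 kcal/mol apart, inside the margin.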